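Question: when the dipole `CC(C)(C)[C:8]#[N+:7][N-:5]C` adds to the alkyne `Cl[C:4]#[CH:3]`, which way round do the two molecules join, and how high is the barrier each way?

Begin with the groups as drawn. The dipole has three reacting atoms in a row, C8, N7 and N5. C8 carries a tert-butyl group, and N5 carries a methyl group and the formal negative charge, while N7 between them carries the formal positive charge. In the alkyne, C4 carries the chlorine atom and C3 carries a hydrogen atom. Both ends of the dipole must find a carbon of the alkyne, and a five-membered pyrazole ring results in either case.

The fork lies in the pairing of the ends. On the substituted carbon at carbon path, C8-C4 forms and N5-C3 forms, which gives `C[n:5]1[cH:3][c:4](Cl)[c:8](C(C)(C)C)[n:7]1`, with the chlorine next to the tert-butyl group. On the substituted carbon at nitrogen path, C8-C3 forms and N5-C4 forms, which gives `Cn1nc(C(C)(C)C)cc1Cl`, with the chlorine next to the methyl-bearing nitrogen. In that second path the reacting atoms form a ring of five atoms at the transition state.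

What would one expect from the structures alone? The forecaster reasoned that the occupied frontier orbital of the dipole should be concentrated on C8. It thought that C8 would therefore seek the alkyne carbon with the larger share of the empty orbital, which to the forecaster was the hydrogen-bearing C3. The forecaster argued that the chlorine-bearing C4 would be the better partner for N5. The forecaster also reasoned that the tert-butyl group would have to meet the chlorine where C8-C4 forms, whereas it expected only a hydrogen to face that group where C8-C3 forms. On both grounds the forecaster expected that the substituted carbon at nitrogen path would have the lower barrier.

For the energies, what follows is electronic energy at ωB97M-V/def2-TZVP on geometries from B3LYP-D3(BJ)/def2-SVP in the gas phase wherever nothing else is named, with each barrier counted from the separated molecules. On the ranking of the two barriers: the blind forecast that the substituted carbon at nitrogen path would have the lower barrier does not hold: the barrier in electronic energy above the separated molecules at ωB97M-V/def2-TZVP//B3LYP-D3(BJ)/def2-SVP in the gas phase on the substituted carbon at nitrogen path, 6.4 kcal/mol, and that on the substituted carbon at carbon path, 6.6 kcal/mol, are about the same. Set against each other, the barrier in electronic energy above the separated molecules at ωB97M-V/def2-TZVP//B3LYP-D3(BJ)/def2-SVP in the gas phase of the substituted carbon at carbon path and that of the substituted carbon at nitrogen path lie 0.2 kcal/mol apart, which counts as about the same. The verdict of the calculation is that the substituted carbon at nitrogen path and the substituted carbon at carbon path lie too close to name a winner.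

Next, the transition states themselves. For what follows, the charges are IAO charges and the bond orders are of Wiberg's kind, in the IAO basis, at B3LYP-D3(BJ)/def2-SVP. As to their place along the way, the transition state is early in both paths. In the one pairing, at the transition state of the substituted carbon at carbon path, C8-C4 and N5-C3 are about equally far along, and the saddle point shows a synchronicity of 0.94 at the transition state of the substituted carbon at carbon path. In the other pairing, at the transition state of the substituted carbon at nitrogen path, C8-C3 and N5-C4 are about equally far along, and there the calculation finds a synchronicity of 0.99 at the transition state of the substituted carbon at nitrogen path. On the dipole's side, the two paths are about the same in the mean share of their change in bond order that the two forming bonds have made, the charge on C8 and the charge on N5, all at the transition state.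

The alkyne carbons are where the two saddle points can be told apart atom by atom. The optimised structure has a charge of -0.14 e on C4 at the transition state of the substituted carbon at carbon path and a charge of -0.23 e on C3. Its rival has a charge of -0.26 e on C3 at the transition state of the substituted carbon at nitrogen path and a charge of -0.11 e on C4.

What of the energy set free on closing the ring? For the two pyrazoles, the reaction energy in electronic energy between the separate, relaxed molecules of the two sides at ωB97M-V/def2-TZVP//B3LYP-D3(BJ)/def2-SVP in the gas phase on the substituted carbon at nitrogen path, -119.0 kcal/mol, and that on the substituted carbon at carbon path, -118.3 kcal/mol, are about the same.

One check remains, the barriers at the level of the geometries: the barrier in electronic energy above the separated molecules at B3LYP-D3(BJ)/def2-SVP in the gas phase on the substituted carbon at nitrogen path, 3.1 kcal/mol, and that on the substituted carbon at carbon path, 2.6 kcal/mol, are about the same.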